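Right, structures before anything else. In `[CH2:3]=[NH+:2][CH2-:4]` I have three heavy atoms in a row. N2 stands in the middle and carries one hydrogen and a formal plus charge. C3 is a methylene end, joined to N2 by a double bond. C4 is the other methylene end, joined to N2 by a single bond, and it bears the formal minus charge. In `COc1ccc([C:9]#[CH:1])cc1` the reacting atoms are the two alkyne carbons. C1 is the terminal one and keeps its hydrogen. C9 carries the benzene ring, and that ring has a methoxy group opposite the alkyne, in the para position.

Now the whole step as drawn: `[CH2:3]=[NH+:2][CH2-:4].COc1ccc([C:9]#[CH:1])cc1>>COc1ccc([C:9]2=[CH:1][CH2:3][NH:2][CH2:4]2)cc1`. The step drawn here, read from left to right, is a 1,3-dipolar cycloaddition of an azomethine ylide to an alkyne.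

Reading the labels, I pair the atoms. C3 goes to C1. C4 goes to C9. So C3-C1 forms and C4-C9 forms: two new bonds. C3-N2 drops to a single bond. C1-C9 is drawn triple on the left and double on the right. The drawn product holds a five-membered ring. N2 sits in it, neutral, still carrying its hydrogen. Both formal charges are gone from the drawing. The benzene ring and its methoxy group stand on C9 throughout.

Before I ask the calculation anything, I fix the terms. The level is B3LYP-D3(BJ)/def2-SVP in the gas phase and the energies are given in electronic energy, unless something else is named; a barrier is counted from the complex of the two partners. The bond orders are of Wiberg's kind, in the IAO basis and the charges are IAO charges.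

Where does the transition state lie? The transition state comes at 24% of the stretch of the path in which the bonds change. How far have the bond changes come there? Judged by how far the bond changes have come at the transition state, 18% on average (under 40% early, over 60% late), the transition state is early; the per cent of the stretch says where it lies on the way, which is another measure.

Now I look at C3 and C1, and at C4 and C9. 25% of the way along the stretch of the path in which the bonds change the electronic energy at B3LYP-D3(BJ)/def2-SVP in the gas phase lies 3.5 kcal/mol above the complex of the two partners; C3-C1 measures 2.41 Å (bond order 0.25), C4-C9 measures 2.59 Å (0.17).

How high is the barrier? In the calculation the climb comes out as a barrier of 3.5 kcal/mol in electronic energy above the complex of the two partners at B3LYP-D3(BJ)/def2-SVP in the gas phase, and beside it stands a barrier of 4.9 kcal/mol in electronic energy above the complex of the two partners at ωB97M-V/def2-TZVP//B3LYP-D3(BJ)/def2-SVP in the gas phase. The path runs in one stage.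

Where do C3-C1 and C4-C9 stand at the next point I pick? 76% of the way along the stretch of the path in which the bonds change the electronic energy at B3LYP-D3(BJ)/def2-SVP in the gas phase lies 35.9 kcal/mol below the complex of the two partners; C3-C1 measures 1.75 Å (bond order 0.88), C4-C9 measures 1.98 Å (0.74).

The calculation finds at 76% of that stretch the path is not yet at its end: the energy there lies 43.1 kcal/mol above the minimum at the product end of the path. The step comes with a reaction energy in electronic energy between the minima at the two ends of the path at B3LYP-D3(BJ)/def2-SVP in the gas phase that comes to -79.0 kcal/mol.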